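Question: for the rearrangement `O=[N+]([O-])[c:1]1[cH:6]cc[c:3]([O:10][CH2:5][CH:7]=[CH2:8])[cH:2]1>>O=[N+]([O-])[C:1]1=[CH:6]C=C[C:3](=[O:10])[C@H:2]1[CH2:8][CH:7]=[CH2:5]`, follow the reaction along its path and say where the transition state lies, what its barrier is, and in which sequence the two sigma bonds change.

Two bonds carry the reaction as drawn. C2-C8 forms, and O10-C5 breaks. The reactant `[CH2:8]=[CH:7][CH2:5][O:10][c:3]1cc[cH:6][c:1]([N+](=O)[O-])[cH:2]1` is an allyl ether of a benzene ring that bears a nitro group on C1. The ether oxygen O10 sits on C3, and C2 is the ring carbon between C1 and C3. The allyl chain runs from O10 through C5 and C7 to the terminal carbon C8. In the product `[CH2:5]=[CH:7][CH2:8][C@@H:2]1[C:3](=[O:10])C=C[CH:6]=[C:1]1[N+](=O)[O-]` the chain hangs on C2 through C8, and C5 has become the free end of the chain. The remaining changes can be read off the drawings. C3-O10 rises to a double bond, which gives the ketone. C5-C7 rises to a double bond, while C7-C8 drops to a single bond. C2 ends with four single bonds, one of them to hydrogen, and is a stereocentre. The six reacting atoms C2, C3, O10, C5, C7 and C8 close a ring at the transition state, and the calculation finds this ring as a boat.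

Three things are open. Where are the atoms, and what is the energy, near the two ends of the stretch in which the bonds change? Where in that stretch is the top, and how high is it? Which of the two sigma bonds changes before the other?

Two conventions come before any value. On energies, unless something else is named, an energy here is an electronic energy at B3LYP-D3(BJ)/def2-SVP in the gas phase, and a barrier is counted from the minimum at the reactant end of the path. On bonding, the bond orders are of Wiberg's kind, in the IAO basis.

Look at the distance between C2 and C8 and at the ether linkage near the reactant end of the stretch. The calculation gives that at 2% of the stretch of the path in which the bonds change the electronic energy at B3LYP-D3(BJ)/def2-SVP in the gas phase is 15.0 kcal/mol above the minimum at the reactant end of the path, with C2-C8 at 2.67 Å (bond order 0.03), O10-C5 at 1.52 Å (0.86).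

The top of the path is the next thing to locate. By the calculation, the transition state comes at 57% of the stretch of the path in which the bonds change. Its height comes out as a barrier of 36.8 kcal/mol in electronic energy above the minimum at the reactant end of the path at B3LYP-D3(BJ)/def2-SVP in the gas phase. A single-point energy on the same geometries gives a barrier of 43.9 kcal/mol in electronic energy above the minimum at the reactant end of the path at ωB97M-V/def2-TZVP//B3LYP-D3(BJ)/def2-SVP in the gas phase.

Now the sequence of the two sigma bonds. The calculation finds that along the path O10-C5 changes before C2-C8.

What remains is the product end of the stretch, where the same two atom pairs are the ones to inspect. The calculation gives that at 96% of the stretch of the path in which the bonds change the electronic energy at B3LYP-D3(BJ)/def2-SVP in the gas phase is 24.9 kcal/mol above the minimum at the reactant end of the path, with C2-C8 at 1.72 Å (bond order 0.83), O10-C5 at 2.50 Å (0.04).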